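`C[C:3](=[O:8])[N-:9][N+:5]#[C:6]c1ccc([N+](=O)[O-])cc1`

Reading off the drawing: C3 carries a methyl group and a double bond to O8, which makes an acetyl group, and this acetyl group is attached through C3 to N9. N9 has the formal minus charge. Its other neighbour is N5, which has the formal plus charge, and N5 is triple-bonded to C6. C6 carries a benzene ring, and that ring has a nitro group para to C6. The plain structure is `CC(=O)[N-][N+]#Cc1ccc([N+](=O)[O-])cc1`, and with labels it is `C[C:3](=[O:8])[N-:9][N+:5]#[C:6]c1ccc([N+](=O)[O-])cc1`. The atoms that matter make an open chain: O8, C3, N9, N5, C6.

Note for later: there is one molecule here and no partner. O8 and C6 are the two ends of the chain, and C6-O8 forms, the one new bond of the step. In the same step, C3-O8 drops to a single bond, N9-C3 rises to a double bond and C6-N5 drops to a double bond. The bond between the two nitrogens is drawn single on both sides. The whole change is `C[C:3](=[O:8])[N-:9][N+:5]#[C:6]c1ccc([N+](=O)[O-])cc1>>C[c:3]1[o:8][c:6](-c2ccc([N+](=O)[O-])cc2)[n:5][n:9]1`.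

The product is `C[c:3]1[n:9][n:5][c:6](-c2ccc([N+](=O)[O-])cc2)[o:8]1`. It has a five-membered ring with one oxygen and two nitrogens side by side. Walking round the ring: O8, C3, N9, N5, C6, and back to O8. The formal charges on N9 and N5 are gone. The methyl group ends up on C3, between O8 and N9. The nitrophenyl group ends up on C6, between O8 and N5, with its nitro group still para. O8, once the carbonyl oxygen, is now the ring oxygen, bonded to C3 and C6. Nothing leaves, so reactant and product are isomers.

36 reactions that we have computed ourselves make up a card of this reaction's class: each, as drawn, a ring closure of an N-acyl nitrile imine to a 1,3,4-oxadiazole, each with a path that joins its two ends; all of them start from a nitrile imine with a carbon-bound group on the nitrile carbon and an acyl, methoxycarbonyl, dimethylcarbamoyl or (methylthio)carbonyl group on the end nitrogen; of this reaction the same holds, and the card was counted without it. Energies are electronic energies at ωB97M-V/def2-TZVP//B3LYP-D3(BJ)/def2-SVP in the gas phase; a barrier counts from the minimum at the reactant end of the path. The card's median barrier, 5.1 kcal/mol, serves as the estimate for this reaction; eight of ten of the card's barriers lie between 4.8 kcal/mol and 5.7 kcal/mol. With each member left out in turn, the median of the others misses its barrier by 0.4 kcal/mol on the mean and comes within two kcal/mol for 100% of them. Calculated, this reaction's barrier is 4.2 kcal/mol. Against the card's middle eight tenths this barrier lies under the span's lower end. The estimate missed by 0.9 kcal/mol, too high; that is larger than the card's mean error of 0.4 kcal/mol. At the saddle point, C6-O8: between 2.28 Å and 2.31 Å in eight of ten of the card's reactions, 2.30 Å in their median, which is the estimate, 2.32 Å in the calculation, 0.02 Å apart. By how far its bonds have changed, this is an early transition state.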